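`CC(C)[C:5]1=[CH:8][C:7](=O)[C@@H:1]1F`

Look at the four-membered ring in front of you and start with what sits on it. C5 carries the isopropyl group and is doubly bonded to C8, which bears one hydrogen. C7 is the carbonyl carbon, bonded to C8 and to C1. C1 carries the fluorine and one hydrogen, and it closes the ring by its bond to C5. So the fluorine sits on a ring atom right next to the carbonyl carbon, and the isopropyl group sits on the other neighbour of C1. Here is the step as drawn: `CC(C)[C:5]1=[CH:8][C:7](=O)[C@@H:1]1F>>CC(C)/[C:5]([CH:8]=[C:7]=O)=[CH:1]/F`.

The step drawn here, read from left to right, is an electrocyclic ring opening of a cyclobutenone to a vinylketene.

Which bonds change? Compare the two sides. C7-C1 breaks. C7-C8 rises to a double bond, so C7 ends up with two double bonds, one to oxygen and one to C8. C5-C1 rises to a double bond, and C8-C5 drops to a single bond. On the right-hand side, the fluorine and the isopropyl group stand on opposite sides of the C5-C1 double bond, so the fluorine shares its side with the ketene arm.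

Before you see any number, listen to how a forecaster reasoned from these structures alone. The forecaster reasoned that these changes would run as one shift of electrons through a single transition state. It expected no intermediate on the way.

What about the height of the barrier? The forecaster judged the fluorine on C1 to be the key modifier. The forecaster pictured the fluorine rotating inward during the opening. The forecaster reasoned that a lone pair on fluorine would be forced against the developing π system at the breaking bond. That overlap should be repulsive, and the fluorine should also lose a stabilizing alignment that an outward turn would offer. It expected this penalty to raise the barrier above that of an unsubstituted cyclobutenone. The isopropyl group on C5 was thought to be a spectator that would neither help nor hinder.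

And where should the transition state lie? The forecaster assumed a strongly exothermic reaction overall. It reasoned that bond stretching, rotation and the fluorine penalty would still push the transition state along. The forecaster concluded that the transition state would be central.

Now follow the path through the calculation. The level is B3LYP-D3(BJ)/def2-SVP in the gas phase and the energies are given in electronic energy, unless something else is named; a barrier is counted from the minimum at the reactant end of the path. Charges are IAO charges and bond orders are Wiberg bond orders in the IAO basis.

Where do the atoms stand on the climb? Take C7-C1 as your gauge. 3% into the stretch of the path in which the bonds change, the electronic energy at B3LYP-D3(BJ)/def2-SVP in the gas phase stands at 14.7 kcal/mol above the minimum at the reactant end of the path; C7-C1 is 1.67 Å long (bond order 0.84).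

Next, find the top of the path. The transition state comes at 55% of the stretch of the path in which the bonds change, and C7-C1 reaches half of its change at 48% of that stretch. The blind forecast that the transition state would be central holds: judged by how far the bond changes have come, the transition state is central.

How high is that top? The climb comes out as a barrier in electronic energy above the minimum at the reactant end of the path at B3LYP-D3(BJ)/def2-SVP in the gas phase that comes to 35.7 kcal/mol. Beside it stands a barrier in electronic energy above the minimum at the reactant end of the path at ωB97M-V/def2-TZVP//B3LYP-D3(BJ)/def2-SVP in the gas phase that comes to 38.5 kcal/mol. On the height: the blind forecast of 39.0 kcal/mol for the barrier in electronic energy above the minimum at the reactant end of the path at B3LYP-D3(BJ)/def2-SVP in the gas phase lies 3.3 kcal/mol over the calculated value. As for the shape of the path, the blind forecast that the path would run in one stage holds: the path runs in one stage.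

Now go past the top and keep your eye on the same bond. 94% into the stretch of the path in which the bonds change, the electronic energy at B3LYP-D3(BJ)/def2-SVP in the gas phase stands at 23.8 kcal/mol above the minimum at the reactant end of the path; C7-C1 is 2.45 Å long (bond order 0.12). At 94% of that stretch the path is not yet at its end: the energy there lies 27.3 kcal/mol above the minimum at the product end of the path. The step as a whole has a reaction energy in electronic energy between the minima at the two ends of the path at B3LYP-D3(BJ)/def2-SVP in the gas phase that comes to -3.5 kcal/mol. At this level, the step is less exothermic than the forecaster assumed.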